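In `C=[CH:2][C:3](N)=[C:8]=O>>C=[C:2]=[C:3](N)[CH:8]=O`, the bond to make is C8-H2 and the bond to break is C2-H2. The bonds that change in this step: a carbon-hydrogen bond forms, a carbon-hydrogen bond breaks, a carbon-carbon single bond becomes a double bond and a carbon-carbon double bond becomes a single bond; the members of its class, steps that start from one molecule, drawn from a public data set and recomputed here, share this pattern. Membership goes by the changing bonds and by which of them share an atom, not by what else the molecule bears; the largest member has 8 non-hydrogen atoms.

What is the starting molecule? It is a ketene built on an open chain of four carbons. A methylene end is double-bonded to C2. C2 carries H2 and is singly bonded to C3. C3 carries an amino group and is double-bonded to C8, and C8 is double-bonded to oxygen.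

Where does the hydrogen go? H2 leaves C2 and lands on C8, with C3 between the two. H2 is the one atom that changes its partner.

What becomes of the carbon chain? C3-C2 rises to a double bond, and C3-C8 drops to a single bond.

Which atoms take part at the saddle point? There, C2, C3, C8 and H2 form a ring of four atoms.

What is new in the product? It is an allene that bears an aldehyde group. C2 now has no hydrogen and carries two double bonds, one to the methylene end and one to C3. C3 bears the amino group and the aldehyde carbon C8, and C8 bears the former H2 and the oxygen.

The two barriers are taken from the minimum at the reactant end of the path; one level serves throughout, B3LYP-D3(BJ)/def2-SVP in the gas phase, for geometries and harmonic frequencies too; in this class one molecule passes through the saddle point. To the electronic barrier is added the change in zero-point energy, the energy that a molecule's vibrations keep even at absolute zero. This step's barrier is 54.8 kcal/mol in electronic energy and 50.6 kcal/mol with zero-point energy: a correction of -4.2 kcal/mol. Among 194 steps of this class the correction runs from -4.6 kcal/mol to -3.4 kcal/mol in four cases of five, with -4.1 kcal/mol as its median; the step told here lies inside that range. A margin of 0.7 kcal/mol around the electronic barrier less 4.1 kcal/mol took in at least four in five of these steps: keep it for a further step. For this step the median correction gives 50.7 kcal/mol, the computed barrier 50.6 kcal/mol: a gap of 0.1 kcal/mol, inside the margin.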